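Let us start with what hangs on each reacting atom. On the left of the board we have `Clc1ccc([N:6]=[N+:4]=[N-:3])cc1`: the chlorophenyl ring sits on N6, N6 is joined to the central N4, and N4 is joined to the terminal N3, which bears nothing else. N4 carries a formal positive charge, N3 a formal negative one. Beside it stands `CC(=O)O[CH:9]=[CH2:7]`: the acetoxy oxygen sits on C9, which also keeps one hydrogen, and C9 is double-bonded to C7, a bare methylene end. So each of the two molecules has one reacting end with a substituent and one reacting end with none.

The whole step, as drawn, is `Clc1ccc([N:6]=[N+:4]=[N-:3])cc1.CC(=O)O[CH:9]=[CH2:7]>>CC(=O)O[C@H:9]1[N:6](c2ccc(Cl)cc2)[N:4]=[N:3][CH2:7]1`. The step drawn here, read from left to right, is a 1,3-dipolar cycloaddition of an azide to an alkene. Reading the drawing, two bonds form: N6-C9 forms between the nitrogen with the aryl ring and the carbon with the acetoxy group, and N3-C7 forms between the terminal nitrogen and the methylene end. The new ring runs C9, N6, N4, N3, C7 and back to C9. N6-N4 drops to a single bond, C9-C7 drops to a single bond, and the formal charges on N3 and N4 are gone.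

We want to walk along this path with numbers in hand, so two conventions go on the board. By bond order is meant the Wiberg bond order in the IAO basis, by charge the IAO charge. Unless something else is named, an energy here is an electronic energy at B3LYP-D3(BJ)/def2-SVP in the gas phase and a barrier is counted from the complex of the two partners.

We keep our eyes on the two pairs of atoms that end up bonded, N6 with C9 and N3 with C7. The point at 26% of the stretch of the path in which the bonds change has an electronic energy at B3LYP-D3(BJ)/def2-SVP in the gas phase of 16.8 kcal/mol above the complex of the two partners, with 2.34 Å for N6-C9 (bond order 0.16), 2.24 Å for N3-C7 (0.23).

Where does the transition state lie? The transition state comes at 40% of the stretch of the path in which the bonds change. And how far have the bond changes come when we reach it? Judged by how far the bond changes have come at the transition state, 35% on average (under 40% early, over 60% late), the transition state is early; the per cent of the stretch says where it lies on the way, which is another measure. How high is the barrier there? The calculation arrives at an 18.9 kcal/mol barrier in electronic energy above the complex of the two partners at B3LYP-D3(BJ)/def2-SVP in the gas phase. Beside it stands a 23.4 kcal/mol barrier in electronic energy above the complex of the two partners at ωB97M-V/def2-TZVP//B3LYP-D3(BJ)/def2-SVP in the gas phase. The path runs in one stage.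

We go on past the transition state and return to our two pairs of atoms, N6 with C9 and N3 with C7. The point at 73% of the stretch of the path in which the bonds change has an electronic energy at B3LYP-D3(BJ)/def2-SVP in the gas phase of 4.8 kcal/mol above the complex of the two partners, with 1.89 Å for N6-C9 (bond order 0.64), 1.67 Å for N3-C7 (0.85). From the point at 73% of that stretch the energy has 27.7 kcal/mol yet to fall to the minimum at the product end of the path. The whole step carries a reaction energy that comes to -22.9 kcal/mol in electronic energy between the minima at the two ends of the path at B3LYP-D3(BJ)/def2-SVP in the gas phase.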